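The labelled reaction `C[N+:1](=[CH2:3])[N-:2]C(=O)C(F)(F)F.c1cc([C:8]#[CH:6])ccn1>>C[N:1]1[CH2:3][C:8](c2ccncc2)=[CH:6][N:2]1C(=O)C(F)(F)F` carries a methyl group on N1, a trifluoroacetyl group on N2 and a pyridine ring on C8, joined through the ring carbon opposite the pyridine nitrogen. The step drawn here, read from left to right, is a 1,3-dipolar cycloaddition of an azomethine imine to an alkyne.

The left side holds two separate molecules. One is an open chain of three atoms, C3, N1 and N2, with N1 in the middle. C3 is a methylene end doubly bonded to N1, and N1 is singly bonded to N2. As drawn, N1 bears a formal positive charge and N2 a formal negative charge. The carbonyl carbon of the trifluoroacetyl group is bonded directly to N2. The other molecule is a pyridine bearing a carbon-carbon triple bond, C8-C6. C8 is the alkyne carbon attached to the pyridine ring, and C6 is the end carbon, with one hydrogen on it. The right side is a single molecule with no formal charges. It contains a five-membered ring made up of three carbon atoms and two neighbouring nitrogen atoms. C3-C8 forms and joins the methylene end to the alkyne carbon that bears the pyridine ring. N2-C6 forms and closes the ring. No bond breaks in the drawing. C3-N1 drops to a single bond. C8-C6 drops to a double bond, the one carbon-carbon double bond of the new ring.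

Both levels are run on one set of geometries, from B3LYP-D3(BJ)/def2-SVP; each reaction energy is taken between the separate, relaxed molecules of the two sides; the comparison is of electronic energies in the gas phase. This step's reaction energy reads -54.2 kcal/mol at B3LYP/def2-SVP and -62.3 kcal/mol at B3LYP-D3(BJ)/def2-SVP: a shift of -8.1 kcal/mol. In this class, with 137 steps counted, the same change of level shifts the reaction energy by -7.9 kcal/mol in the median, by -9.4 kcal/mol to -6.8 kcal/mol in eight of ten; this step is among those counted and lies inside that span. As to a further step of the class, take 7.9 kcal/mol off its reaction energy at B3LYP/def2-SVP to estimate the one at B3LYP-D3(BJ)/def2-SVP, with a margin of 1.5 kcal/mol, as far as that span reaches from the median; such a margin covers the move from one level to the other and says nothing of the error left at the second. This step by the rule: -54.2 kcal/mol less 7.9 kcal/mol comes to -62.1 kcal/mol; at B3LYP-D3(BJ)/def2-SVP the calculation gives -62.3 kcal/mol; 0.2 kcal/mol apart, inside the margin. On the same geometries the more reliable ωB97M-V/def2-TZVP gives this step a reaction energy of -59.1 kcal/mol.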